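Student: What changes in this step, atom by atom, and how many molecules stand on each side?

Tutor: Start with the drawing: `CCC[C@:1]1([Se@@:2](C)=[O:7])CCC[CH2:6]1>>CCC[C:1]1=[CH:6]CCC1.C[Se:2][OH:7]`. The step drawn here, read from left to right, is a selenoxide syn elimination.

The left side holds one molecule, built on a cyclopentane ring. Its ring carbon C1 carries two groups outside the ring: a propyl chain and the selenium atom Se2. Se2 in turn bears a methyl group and the oxygen O7, and the selenium-oxygen bond is drawn double. O7 has no hydrogen on this side. Next to C1 in the ring stands C6, a methylene carbon, and one of its two hydrogens is here called H6. C1 itself has no hydrogen.

The right side holds two molecules. One is a hydrocarbon, a cyclopentene with the propyl chain on one end of its ring double bond, and that double bond joins C1 and C6. C6 now has a single hydrogen. The other molecule is a small selenium compound, in which Se2 bears the methyl group and a hydroxyl group made up of O7 and the former H6, and its selenium-oxygen bond is drawn single.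

Now the bonds, read across the arrow. One bond is new on the product side, H6-O7. Two bonds are gone, H6-C6 and C1-Se2. C6-C1 rises to a double bond.

The class is one in which one molecule becomes two; the geometries, the harmonic frequencies and the energies all come from one level, B3LYP-D3(BJ)/def2-SVP in the gas phase; the two reaction energies told here are taken between the separate, relaxed molecules of the two sides, as the product side's energy less the reactant side's; each species counts as an ideal gas at 1 atm, 298.15 K. This step has an electronic reaction energy of 1.2 kcal/mol; in free energy it stands at -14.8 kcal/mol: a correction of -16.0 kcal/mol. One molecule ends as two, so vibration has turned into free motion: the entropy term alone comes to -14.1 kcal/mol; beside the entropy term stands -1.9 kcal/mol of zero-point energy and thermal enthalpy. Over 8,144 computed steps of every class in which one molecule becomes two (up to 24 non-hydrogen atoms), the correction has a median of -15.1 kcal/mol, and four in five lie between -17.1 kcal/mol and -13.3 kcal/mol; a step of an unknown class can go by this: take 15.1 kcal/mol off its electronic reaction energy, give or take 2.0 kcal/mol. That margin comes from the steps counted, most of which lose a small molecule, and does not hold for every class: many steps that split a molecule take off about 18 kcal/mol. In this class by itself 106 steps are counted: a median correction of -15.1 kcal/mol, with four in five from -16.4 kcal/mol to -14.1 kcal/mol; this step lies inside that range. To estimate the reaction energy in free energy of a further step of this class, take 15.1 kcal/mol off its electronic reaction energy and allow 1.3 kcal/mol (how far that range reaches from its median); the margins told here describe the correction's spread, not the reaction energy's accuracy. Here the rule by the count of molecules yields -13.9 kcal/mol and the calculation -14.8 kcal/mol: a gap of 0.9 kcal/mol, inside that rule's margin of 2.0 kcal/mol. By the class's median, 1.2 kcal/mol less 15.1 kcal/mol, the estimate for this step is -13.9 kcal/mol: a gap of 0.9 kcal/mol to the computed -14.8 kcal/mol, inside the class's margin of 1.3 kcal/mol; on this step neither rule is the closer.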